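`Clc1ccc([C:5]#[N+:2][S-:6])cc1.C[C:1]#[CH:3]>>C[c:1]1[c:5](-c2ccc(Cl)cc2)[n:2][s:6][cH:3]1`

`Clc1ccc([C:5]#[N+:2][S-:6])cc1.Br[C:1]#[CH:3]>>Clc1ccc(-[c:5]2[n:2][s:6][cH:3][c:1]2Br)cc1`

One class holds both reactions shown: taken from left to right as drawn, either one is a 1,3-dipolar cycloaddition of a nitrile sulfide to an alkyne.

The single change between the two reactions lies on C1 of the alkyne: the methyl member carries a methyl group there, the bromo member a bromine atom. On the left-hand side of each reaction stand two separate molecules. One is the nitrile sulfide, an open chain of C5, N2 and S6 with a chlorophenyl ring on C5, a triple bond from C5 to N2, a positive formal charge on N2 and a negative one on S6. The other is the terminal alkyne, with C1 triple-bonded to C3. On the right-hand side stands one molecule with a five-membered ring of C1, C5, N2, S6 and C3. Two bonds are new in both members: C1-C5 and S6-C3. C5-N2 and C1-C3, triple on the left-hand side, are ring bonds on the right-hand side, and the formal charges are gone. Every pair of atoms bonded on the left-hand side stays bonded on the right-hand side. The changed group stands directly on C1, an atom whose bonds change: on the alkyne carbon on the left-hand side, and on the ring carbon between C3 and C5 on the right-hand side.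

The structures of reactants and products were optimised once, in the gas phase, and both media use them; which member has the lower, that is the more negative, reaction energy is said only for differences above 1.0 kcal/mol; for both members the reaction energy is taken between the separate, relaxed molecules of the two sides, right-hand side less left-hand side; what is compared throughout is the electronic reaction energy at B3LYP-D3(BJ)/def2-SVP. In the gas phase, -77.2 kcal/mol is computed as the reaction energy of the methyl member, -83.5 kcal/mol as that of the bromo member: a difference of 6.3 kcal/mol, and the bromo member lies lower. Taken in a conductor-like polarizable continuum model of acetonitrile, the reaction energy is -73.9 kcal/mol in the methyl member's case and -80.3 kcal/mol in the bromo member's, so that the bromo member lies 6.4 kcal/mol lower. Subtracting the methyl member's reaction energy from the bromo member's gives the energy of a formal exchange: the bromo member's reaction forwards, the methyl member's backwards. From the gas phase to the conductor-like model of acetonitrile, +3.3 kcal/mol is the shift of the methyl member's reaction energy and +3.2 kcal/mol that of the bromo member's; that takes the difference from -6.3 kcal/mol to -6.4 kcal/mol: a change of 0.1 kcal/mol. For 363 pairs from 281 reactions of the class, signs aside, the median is 3.5 kcal/mol for a reaction energy's shift and 0.4 kcal/mol for a difference's change, and 1.0 kcal/mol bounds the change in eight pairs out of ten; a lower member can be named in the gas phase in 186 pairs: in the conductor-like model of acetonitrile the same member is lower in 168, the other in 6, and the call is too close in 12; this pair is part of that count. If a further pair from the class is to be judged, estimate the difference in the conductor-like model of acetonitrile by the one in the gas phase; eight times out of ten the two lie within 1.0 kcal/mol; the ranking is kept in 168 of 186 ranked pairs; single reaction energies are shifted at least twice as much, 3.5 kcal/mol against 0.4 kcal/mol in the median; the 1.0 kcal/mol reflects how the differences scatter, not how accurate the continuum model is. The rule, applied to this pair, misses by 0.1 kcal/mol, within the 1.0 kcal/mol allowed; in the gas phase as in the conductor-like model of acetonitrile, the lower reaction energy belongs to the bromo member.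

How often such an estimate holds was counted on some computed cases of the class; for further cases it may hold less often.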